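The forecaster could see the two drawn molecules, the product, and the list of bonds that change. It could see no energy, no length and no bond order from the calculation. The whole step is `COc1ccc([CH:3]=[N+:2]=[N-:5])cc1.CS[CH:1]=[CH2:7]>>COc1ccc([C@@H:3]2[N:2]=[N:5][CH2:7][C@H:1]2SC)cc1`. To fix the names, partner A is `COc1ccc([CH:3]=[N+:2]=[N-:5])cc1`, which bears N2, C3 and N5, and partner B is `[CH2:7]=[CH:1]SC`, which bears C1 and C7. Read off the drawing, C3 is the carbon that bears the methoxyphenyl ring, N5 is the terminal nitrogen, C1 is the alkene carbon that bears the methylthio group, and C7 is the methylene end. C3-C1 forms and N5-C7 forms, so a five-membered ring closes in the product `COc1ccc([C@@H]2N=NC[C@H]2SC)cc1`.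

The forecaster reasoned that the aryl group on C3 spreads out the electron pair on that carbon, and that this should cost some reactivity. It thought the sulfur group would raise the filled orbital of the alkene and put its large lobe on C7. The forecaster pictured that orbital meeting an empty orbital with its large lobe on N5, so it expected N5-C7 to be the shorter of the two contacts at the saddle point. It reasoned that C3-C1 joins two substituted atoms with a poorer orbital match, so that contact should be noticeably longer. The forecaster argued that two new single bonds are bought with pi bonds, so the step should give off plenty of energy. From that it expected a transition state close to the starting materials, with both contacts still long. For the barrier the forecaster judged that the loss from the aryl group and the help from sulfur would roughly offset each other.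

Now the geometry. The reacting atoms form a ring of five atoms at the saddle point, which has a single imaginary frequency of 472i cm-1. The optimised structure has C3-C1 at 2.23 Å at the transition state. On this carbon-carbon contact, the forecast of 2.45 Å for C3-C1 came out 0.22 Å too long. The other contact comes out as N5-C7 at 2.20 Å. The forecast of 2.20 Å for N5-C7 came out exactly right, which counts as a hit. For scale, the finished ring shows C3-C1 at 1.55 Å at the product end of the path and N5-C7 at 1.48 Å.

How far have the bonds come at that point? A word on definitions: charges are IAO charges and bond orders are Wiberg bond orders in the IAO basis, at B3LYP-D3(BJ)/def2-SVP. By that measure, C3-C1 has made 37% of its change in bond order at the transition state, and N5-C7 has made 36% of its change in bond order. The two bond orders can be set side by side: the bond order of C3-C1 at the transition state, 0.35, and that of N5-C7, 0.36, are about the same. In the calculation, C3-C1 and N5-C7 are about equally far along at the transition state. As for the position of the saddle point on the path, the blind forecast that the transition state would be early holds: the transition state is early.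

What does the climb cost? For the convention, what follows is electronic energy at B3LYP-D3(BJ)/def2-TZVP on geometries from B3LYP-D3(BJ)/def2-SVP in the gas phase wherever nothing else is named, with each barrier counted from the separated molecules. The ring closure comes with a -23.8 kcal/mol reaction energy in electronic energy between the separate, relaxed molecules of the two sides at B3LYP-D3(BJ)/def2-TZVP//B3LYP-D3(BJ)/def2-SVP in the gas phase. A split of the climb into bending and binding is available on the geometry level: the 21.2 kcal/mol of electronic energy to distort partner A, the 8.8 kcal/mol of electronic energy to distort partner B and the electronic interaction energy of -15.9 kcal/mol between them add up to the barrier of 14.1 kcal/mol in electronic energy above the separated molecules at B3LYP-D3(BJ)/def2-SVP in the gas phase. Between the two molecules, the electronic distortion energy of partner B at B3LYP-D3(BJ)/def2-SVP in the gas phase, 8.8 kcal/mol, is smaller than that of partner A, 21.2 kcal/mol. With the bigger basis set the calculation arrives at a barrier in electronic energy above the separated molecules at B3LYP-D3(BJ)/def2-TZVP//B3LYP-D3(BJ)/def2-SVP in the gas phase that comes to 16.7 kcal/mol. Against that number, the blind forecast of 14.0 kcal/mol for the barrier in electronic energy above the separated molecules at B3LYP-D3(BJ)/def2-TZVP//B3LYP-D3(BJ)/def2-SVP in the gas phase came out 2.7 kcal/mol too low. This step's reaction energy is better taken from ωB97M-V/def2-TZVP, which on the same geometries gives -35.1 kcal/mol.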